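In `CC[N:1]=[C:3]=NC.[O:9]=[CH:7][OH:6]>>CC[NH:1]/[C:3](=N/C)[O:9][CH:7]=[O:6]`, N1-H6 and C3-O9 have to form and O6-H6 has to break. As drawn, from left to right, this step is an addition of a carboxylic acid to a carbodiimide over a ring of six, giving the O-acylisourea. Partner A is `CC[N:1]=[C:3]=NC`, which bears N1 and C3, and partner B is `[O:9]=[CH:7][OH:6]`, which bears H6, O6, C7 and O9.

N1 carries an ethyl group, and C3 is also bonded to a second nitrogen, which carries a methyl group. In the drawn product, N1-C3 drops to a single bond, O9-C7 drops to a single bond and C7-O6 rises to a double bond. C7 keeps its own hydrogen.

How far apart are the reacting atoms at the transition state? H6 sits on O6 in the starting acid, with an O6-H6 distance of 1.01 Å at the reactant end of the path. The saddle point, with a single imaginary frequency of 434i cm-1, has 1.14 Å for N1-H6 and 2.13 Å for C3-O9 and 1.40 Å for O6-H6 at the transition state. The product has an N1-H6 distance of 1.02 Å at the product end of the path and a C3-O9 distance of 1.42 Å.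

Does H6 reach N1 while O9 is still apart from C3, or do all three bonds move at one pace? To measure each bond's progress, note that charges are IAO charges and bond orders are Wiberg bond orders in the IAO basis, at B3LYP-D3(BJ)/def2-SVP. O6-H6 stands at 65% of its change in bond order at the transition state, and N1-H6 stands at 63% of its change in bond order. C3-O9 stands at 24% of its change in bond order. Along the path C3-O9 lags behind N1-H6, and along the path O6-H6 and N1-H6 change together.

Where does this structure lie between the two ends of the path? On average the three forming and breaking bonds stand at 51% of their change in bond order at the transition state, and the transition state is central. Is there an intermediate on the way? The path runs in one stage.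

Which partner gives electrons? Partner A has given up 0.27 e of charge at the transition state, and partner B has taken up 0.27 e of charge at the transition state.

Energies enter from here on, and unless the sentence names something else, read every energy as electronic energy at ωB97X-D/def2-TZVP on geometries from B3LYP-D3(BJ)/def2-SVP in the gas phase and every barrier as measured from the separated molecules. Which pair of frontier orbitals stands closer? The gap from the HOMO of partner A to the LUMO of partner B at B3LYP-D3(BJ)/def2-SVP, 6.6 eV, is smaller than the gap from the HOMO of partner B to the LUMO of partner A at B3LYP-D3(BJ)/def2-SVP, 8.8 eV.

What does it cost to bend each partner into its shape at the saddle point? The electronic distortion energy of partner A at B3LYP-D3(BJ)/def2-SVP in the gas phase, 13.3 kcal/mol, is smaller than that of partner B, 46.2 kcal/mol. Against that cost stands an electronic interaction energy of -60.1 kcal/mol between the two distorted partners at the transition state at B3LYP-D3(BJ)/def2-SVP in the gas phase.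

How high is the climb? The calculation arrives at a barrier of 6.7 kcal/mol at ωB97X-D/def2-TZVP//B3LYP-D3(BJ)/def2-SVP in the gas phase, in electronic energy, above the separated molecules.

Where does the step end? Its two sides are separated by a reaction energy of -16.3 kcal/mol at ωB97X-D/def2-TZVP//B3LYP-D3(BJ)/def2-SVP in the gas phase, in electronic energy, between the separate, relaxed molecules of the two sides.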